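Look at `CC[N+:2](=[CH2:7])[O-:5].N#CC[N:3]=[CH2:6]>>CC[N:2]1[CH2:7][CH2:6][N:3](CC#N)[O:5]1`: the bonds you have to make are C7-C6 and O5-N3, and the bonds you have to give up are the double bonds C7-N2 and C6-N3. As drawn, from left to right, this step is a 1,3-dipolar cycloaddition of a nitrone to an imine. This way round is one of two ways in which these two partners could add; calculation alone does not settle which way such partners take in an experiment. What is each molecule? On the left you have `[CH2:7]=[N+:2]([O-:5])CC`: N2 carries an ethyl group, a double bond to the methylene carbon C7 and a single bond to O5. N2 bears the formal positive charge, O5 the formal negative charge. The partner is `[CH2:6]=[N:3]CC#N`: N3 carries a cyanomethyl group and a double bond to the methylene carbon C6. What sits on the two carbons? C7 and C6 each have two hydrogens and no other group. Which atom meets which? C7 bonds to C6, and O5 bonds to N3. What becomes of the double bonds? C7-N2 drops to a single bond, and C6-N3 drops to a single bond. At the saddle point the reacting atoms form a ring of five atoms, endo, with the cyanomethyl group on N3 pointing to the side of N2. What is new in `CC[N:2]1[CH2:7][CH2:6][N:3](CC#N)[O:5]1`? It has a five-membered ring holding both new bonds, with the ethyl group on N2, the cyanomethyl group on N3 and no formal charge on any atom. The two barriers told here count from the separated molecules; in this class two molecules meet at the saddle point; all at B3LYP-D3(BJ)/def2-SVP, geometries and harmonic frequencies too, as ideal gases at 298.15 K and 1 atm each. A Gibbs free energy of activation adds to the electronic barrier the changes in zero-point energy, thermal enthalpy and, times minus the temperature, entropy. In free energy the barrier of this step reads 27.8 kcal/mol, in electronic energy 13.7 kcal/mol: they differ by the correction, +14.1 kcal/mol. Two molecules become one unit at the saddle point, so free motion turns into vibration: the entropy term alone comes to +13.2 kcal/mol. The corrections of 65 counted steps of the class have a median of +15.0 kcal/mol; four fifths lie from +14.4 kcal/mol to +15.8 kcal/mol; the step told here lies under that range. The rule to carry over: electronic barrier plus 15.0 kcal/mol gives the barrier in free energy, within 0.8 kcal/mol for at least four in five counted steps. The rule's answer for this step is 28.7 kcal/mol, the calculated barrier 27.8 kcal/mol; they part by 0.9 kcal/mol: outside the margin.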